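The drawn reaction is `c1(c(F)cccc1)[C@@H](N(C([C:9]#[CH:6])=O)c1c(F)cccc1)C(NC1CCCCC1)=O.c1([N:1]=[N+:2]=[N-:7])ccc(cc1)OC>>c1c([C@H](C(NC2CCCCC2)=O)N(c2c(cccc2)F)C(=O)[c:9]2[n:7][n:2][n:1]([cH:6]2)-c2ccc(cc2)OC)c(F)ccc1`. The substrate carries a terminal alkyne on an amide carbonyl: C6 is the carbon that bears hydrogen, and C9 is the carbon joined to the carbonyl. In the anisyl azide, N1 sits on the ring, N2 is the middle nitrogen and N7 is the end of the chain. C6-N1 and C9-N7 are the new bonds, and they close the ring of the product. Read left to right, the step is a cycloaddition of an azide to a terminal alkyne that gives the 1,4-triazole.

The forecaster saw the drawings, the bonds that change, the method and what was asked, but no number. The forecaster reasoned that the azide and the alkyne would both have to bend, and it judged that this bending would be the main cost of the barrier. The forecaster reasoned that the carbonyl would lower the acceptor orbital of the alkyne and that the para-methoxy group would raise the donor orbital of the azide. That pairing should bring the barrier down compared with unactivated partners. The forecaster thought an amide would activate less than an ester, since its nitrogen would donate into the carbonyl. The twist of the N-aryl tertiary amide should partly offset that donation. The forecaster assumed the substituents would lie away from the reacting centres and add little cost. In the gas phase, contact between the anisyl ring and the fluorinated aryl rings should stabilise the transition state and lower the barrier somewhat. The forecaster concluded that the barrier would be below that of simple alkynes.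

The same reading was applied to the two new bonds. The forecaster reasoned that C6 would act as the conjugate-acceptor carbon beta to the carbonyl. It also expected N1 to carry the larger donor orbital coefficient. C6-N1 should therefore be the shorter new bond at the transition state, and C9-N7 should be the longer one.

The source of both energies and geometries is OrbMol v2 (a neural network potential). The potential was trained to match ωB97M-V/def2-TZVPD. Energies and geometries both include a correction from a small network taught on related steps at the potential's target DFT level. Energies are gas-phase electronic energy, measured from the isolated molecules.

Now the climb. The calculation gives a 16.6 kcal/mol barrier. The blind guess of 15.0 kcal/mol for the barrier was 1.6 kcal/mol too low. On the other side of the barrier stands an energy of reaction of -76.3 kcal/mol between the separated, relaxed molecules of both sides. A single initial conformer underlies the barrier.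

Next comes the saddle point itself. GFN2-xTB supplied the Wiberg bond orders and the charges. Among the old bonds, the structure has C6-C9 with a bond order of 2.55 at the saddle point, N1-N2 with a bond order of 1.43 and N2-N7 with a bond order of 2.12. The new bonds appear as C6-N1 with a bond order of 0.27 and C9-N7 with a bond order of 0.24. Between the two partners, the anisyl azide has given up electron density at the saddle point, and the substrate has taken up electron density at the transition state.

Then the distances. The computed saddle point shows a C6-N1 distance of 2.08 Å at the saddle, beside C6-N1 of length 1.34 Å at the path's end. The blind guess of 2.05 Å for C6-N1 in the transition structure turned out 0.03 Å too short. The other new bond comes in with a C9-N7 length of 2.20 Å at the transition state, beside C9-N7 of length 1.36 Å at the path's end. The blind guess of 2.28 Å for C9-N7 at the saddle lay 0.08 Å too long.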